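Molecule A, `[cH:4]1[c:2](-[c:1]2[c:5](C)ccc3[n:7]2[cH:8]cn3)[c:3]([CH3:6])cc(c1)Oc1c2c(occ2)ccn1`, carries a fused imidazole and pyridine pair whose carbon C1 is bonded to C2 of a benzene ring, and an ether oxygen links that benzene ring to a fused furan and pyridine pair. Molecule B, `[c:14]1(-[c:17]2[c:18]([CH3:16])on[c:9]2[CH3:13])[c:11]2c(cc([cH:15]1)-c1c(C)onc1C)[nH]c([n:10]2)C1CC1`, is a benzimidazole with a cyclopropyl group on the carbon between its imidazole nitrogens, and its benzene ring bears a pair of dimethylisoxazole rings, one of them joined through the bond between C14 and C17. Each shows a rotation about the bond between two aromatic rings, by way of the flat form. In both drawings the moving part is a single bond between ring carbons, with a ring atom on either flank of each end. They differ in what meets at that bond: molecule A sets a benzene ring against a fused pair with a nitrogen at the ring junction, whereas molecule B sets an isoxazole against the benzene ring of a benzimidazole, with both methyl groups of the flanks on the isoxazole. OrbMol v2 (a neural network potential) provided geometries and energies. Molecule A comes first, where C1 lies between C5 and N7 and C2 lies between C3 and C4. Around C2-C1 of molecule A, C5 bears a methyl group, N7 belongs to a fused ring, C3 bears a methyl group and C4 bears a hydrogen. At the top C3 of molecule A faces N7 and C4 faces C5. The angle between the two ring planes of molecule A goes from about 80° at the outset to 12° at the top and to about 80° at the finish. H6 belongs to the methyl group on C3, and H8 sits on the imidazole carbon bonded to N7. At the top, where C3 of molecule A meets N7, H6···H8 is down to 1.92 Å. What does this passage cost molecule A? Barriers start from the starting minimum, as gas-phase electronic energy. The path crosses a saddle point 36.5 kcal/mol above the start for molecule A. A single starting conformer stands behind each barrier. The end of molecule A lies at 0.1 kcal/mol against the start, which counts as level. The potential was trained to match ωB97M-V in def2-TZVPD. The answer now turns to the second axis, where C14 lies between C11 and C15 of the benzene ring and C17 lies between C9 and C18 of the isoxazole. Of the four atoms beside the axis of molecule B, C11 belongs to a fused ring, C15 bears a hydrogen, C9 bears a methyl group and C18 bears a methyl group. Going through the plane brings C9 of molecule B past C15 and C18 past C11. At the outset the twist of one ring against the other of molecule B is about 45°, at the top 0°, at the finish about 45°. At the top the dihedral angle C9-C17-C14-C11 of molecule B comes to 180°. At the top C17-C14 of molecule B comes to 1.48 Å; it is 1.47 Å at the outset and 1.47 Å at the finish. The angle C18-C17-C14 of molecule B moves from 129° through 131° at the top to 129°. H13 belongs to the methyl group on C9, and H15 is the hydrogen on C15. At the top, where C9 of molecule B meets C15, H13···H15 is down to 2.05 Å. H16 belongs to the methyl group on C18, and N10 is the imidazole nitrogen bonded to C11. Where C18 of molecule B passes C11, the nearest approach is H16···N10 at 2.54 Å. What does this passage cost molecule B? The answer is a barrier of 6.1 kcal/mol for molecule B. One saddle point was located per molecule, and more may exist. End minus start of molecule B is 0.2 kcal/mol, too little to call one the lower. Molecule B passes over a barrier 30.4 kcal/mol lower than that of molecule A. The bond C2-C1 joins a benzene ring to a fused pair of rings, and the bond C17-C14 joins an isoxazole to a benzimidazole, and the rest of each skeleton also differs. These are different molecules, so a gap in barrier need not come from the axis alone.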